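The forecaster reasoned on seeing `c1c(ccc(-c2[c:3](c(n(C)n2)CO/N=C\c2c(nn(c2Oc2ccc(C)cc2)C)C)[Cl:2])c1)F.c1ccc[n-:8]1>>C(=N/OCc1[c:3](-[n:8]2cccc2)c(nn1C)-c1ccc(F)cc1)/c1c(C)nn(c1Oc1ccc(C)cc1)C.[Cl-:2]` that the chlorine-bearing carbon C3 would be the most electron-rich carbon of its pyrazole ring. What happens here is an attack of an anion at a halogen-bearing aromatic carbon. The substrate carries chlorine on C3, and the pyrrolide bears its negative charge on N8. C3-N8 forms and C3-Cl2 breaks, which releases chloride.

The forecaster reasoned that C3 would take up electron density from the methylated ring nitrogen and would find no nitro, cyano or carbonyl group beside it to hold negative charge. The forecaster argued that the pyrrolide would be a weak nucleophile for an anion, because its charge would be spread over the ring and attack would localise it on nitrogen. The forecaster expected the anion to lie against polarised carbon-hydrogen bonds of the large substrate before reaction, and those contacts would be partly given up in reaching C3. The forecaster concluded that each of these points would add to the barrier of an ion-molecule reaction.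

The forecaster reasoned that a poor acceptor ring and a stabilised nucleophile would demand substantial bond making before charge could pass to chlorine. The forecaster expected C3-N8 to be fairly advanced at the transition state but longer than a finished bond. The forecaster also expected C3-Cl2 to be stretched, since chloride departure would have to relieve the charge on the ring.

Both energies and geometries come from a neural network potential named OrbMol v2. Throughout, gas-phase electronic energy is meant, counted from the complex of both partners, unless noted. The computed step has a barrier of 29.0 kcal/mol. The blind guess of 33.0 kcal/mol for the barrier turned out 4.0 kcal/mol too high. Reactants and products are separated by a -34.7 kcal/mol reaction energy between the two end minima, where the products remain together as one complex. One starting conformer underlies the barrier.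

The bonds come next. Charges and Wiberg bond orders were computed with GFN2-xTB. The saddle point has C3-N8 with a bond order of 0.46 in the transition structure and C3-Cl2 with a bond order of 0.85. Between the two partners, the pyrrolide has given up charge at the saddle point, and the substrate has taken up charge at the saddle point.

In the product the ring carbon carries N8, with C3-N8 measuring 1.41 Å at the end of the path. The saddle point has C3-N8 at 1.89 Å in the transition state. The guess of 1.80 Å for C3-N8 ended up 0.09 Å too short. On the chlorine side, the reactant has C3-Cl2 of length 1.71 Å at the path's start. The computed saddle point shows C3-Cl2 of length 1.83 Å in the transition state. The forecast of 2.20 Å for C3-Cl2 proved 0.37 Å too long. The potential imitates ωB97M-V with def2-TZVPD. The energy of the saddle point was lowered by three tenths of a kcal/mol, a correction fitted to DFT on steps of this kind.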